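Two bonds have to be made in `C/[N+:2]([CH2-:7])=[CH:1]/[C:8](C)=O.CC(C)[C:4]#[CH:3]>>CC(C)[C:4]1=[CH:3][C@@H:1]([C:8](C)=O)[N:2](C)[CH2:7]1`: C1-C3 and C7-C4. Nothing is drawn as breaking outright. C3-C4, a triple bond in the alkyne, is drawn as a double bond in the product, and that double bond stands in the ring; C1-N2 drops from a double bond to a single bond. The nitrogen N2 carries a methyl group and joins C1 and C7, the two carbons that take up the alkyne ends. C1 bears the acetyl group through C8, and C4 bears the isopropyl group. The product is a ring of five atoms, one of them nitrogen.

As drawn, from left to right, this step is a 1,3-dipolar cycloaddition of an azomethine ylide to an alkyne.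

For anyone planning this reaction, one plain question comes up: how high is the pass between these structures? And when somebody quotes a barrier for it, counted from where, and by which method?

To have one yardstick, unless something else is named, an energy here is an electronic energy at ωB97M-V/def2-TZVP on geometries from B3LYP-D3(BJ)/def2-SVP in the gas phase and a barrier is counted from the separated molecules. On that yardstick the saddle point has a 7.2 kcal/mol barrier in electronic energy above the separated molecules at ωB97M-V/def2-TZVP//B3LYP-D3(BJ)/def2-SVP in the gas phase.

Two partners also meet before they react. They can settle into a complex, and that complex is a minimum at the reactant end of the path, so it offers a second place to start counting. Counted from there, the very same saddle point has a 14.2 kcal/mol barrier in electronic energy above the complex of the two partners at ωB97M-V/def2-TZVP//B3LYP-D3(BJ)/def2-SVP in the gas phase. The gap between the two starting points also shows at the method used for the geometries. Counted from the complex of the two partners the barrier in electronic energy at B3LYP-D3(BJ)/def2-SVP in the gas phase is 8.7 kcal/mol higher than counted from the separated molecules. One caution: in a basis of this size each partner borrows the other's basis functions once the two are close, which lowers the complex and the transition state by a few kcal/mol against the separated molecules (basis-set superposition).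

Now keep every structure as it is and change only the method. Side by side, the barrier in electronic energy above the separated molecules in the gas phase, always with the saddle point and the minima on both sides as optimised at B3LYP-D3(BJ)/def2-SVP, comes to 4.1 kcal/mol at B3LYP-D3(BJ)/def2-SVP, 12.0 kcal/mol at B3LYP/6-31G(d), 7.2 kcal/mol at B3LYP-D3(BJ)/def2-TZVP, 6.2 kcal/mol at ωB97X-D/def2-SVP and 7.2 kcal/mol at ωB97M-V/def2-TZVP. Against the method of the geometries, from B3LYP-D3(BJ)/def2-SVP to B3LYP/6-31G(d)//B3LYP-D3(BJ)/def2-SVP the barrier, counted from the separated molecules, rises by 7.9 kcal/mol; both barriers are in electronic energy in the gas phase. In the same comparison, from B3LYP-D3(BJ)/def2-SVP to B3LYP-D3(BJ)/def2-TZVP//B3LYP-D3(BJ)/def2-SVP the barrier, counted from the separated molecules, rises by 3.1 kcal/mol; both barriers are in electronic energy in the gas phase, and from B3LYP-D3(BJ)/def2-SVP to ωB97X-D/def2-SVP//B3LYP-D3(BJ)/def2-SVP the barrier, counted from the separated molecules, rises by 2.1 kcal/mol; both barriers are in electronic energy in the gas phase.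

One further setting can be changed on these structures: the surroundings. At B3LYP-D3(BJ)/def2-SVP, in electronic energy, a conductor-like polarizable continuum model of acetonitrile in place of the gas phase raises the barrier, counted from the separated molecules, by 2.7 kcal/mol, and at B3LYP-D3(BJ)/def2-SVP, in electronic energy, the SMD (solvation model based on density) continuum model of acetonitrile in place of the gas phase raises the barrier, counted from the separated molecules, by 2.3 kcal/mol. Turning to the second solvent, at B3LYP-D3(BJ)/def2-SVP, in electronic energy, a conductor-like polarizable continuum model of toluene in place of the gas phase raises the barrier, counted from the separated molecules, by 1.5 kcal/mol, and at B3LYP-D3(BJ)/def2-SVP, in electronic energy, the SMD (solvation model based on density) continuum model of toluene in place of the gas phase raises the barrier, counted from the separated molecules, by 1.5 kcal/mol.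

Where does the step lead? It ends at the ring drawn at the start. The step has a -56.8 kcal/mol reaction energy in electronic energy between the minima at the two ends of the path at B3LYP-D3(BJ)/def2-SVP in the gas phase. The path has a -61.2 kcal/mol reaction energy in electronic energy between the minima at the two ends of the path at ωB97M-V/def2-TZVP//B3LYP-D3(BJ)/def2-SVP in the gas phase.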